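`Cl[c:8]1o[cH:2][cH:6][cH:3]1.C1COC([CH:9]=[O:4])O1>>Cl[C@:8]12O[C@H:2]([CH:6]=[CH:3]1)[O:4][C@H:9]2C1OCCO1`

`CO[c:8]1o[cH:2][cH:6][cH:3]1.C1COC([CH:9]=[O:4])O1>>CO[C@:8]12O[C@H:2]([CH:6]=[CH:3]1)[O:4][C@H:9]2C1OCCO1`

Taken from left to right as drawn, each of the two reactions is a hetero-Diels-Alder reaction of a diene with a heterodienophile.

The chloro member and the methoxy member share one left-hand partner, an aldehyde whose carbon C9 is double-bonded to O4 and carries a dioxolane ring. Beside it on the left-hand side of each reaction stands a furan, a ring of five atoms made up of C8, C3, C6, C2 and one oxygen atom, drawn with double bonds between C8 and C3 and between C6 and C2. The right-hand side of each reaction is a single bicyclic molecule. It has two bonds that the left-hand side lacks, C8-C9 and C2-O4. C9-O4 drops to a single bond, as do C8-C3 and C6-C2, and C3-C6 rises to a double bond. C8, C3, C6, C2, O4 and C9 now make up a ring of six atoms, which the furan oxygen bridges between C8 and C2. The one group that is changed is a chlorine atom in the chloro member and a methoxy group in the methoxy member. On each side it sits directly on C8, an atom whose bonds change: a furan ring carbon on the left-hand side, a bridgehead on the right-hand side.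

Gas phase and electronic energy are common to the four reaction energies; one definition serves both members: right-hand side less left-hand side, taken between the separate, relaxed molecules of the two sides; structures are not part of the comparison: reactants and products are those optimised at B3LYP-D3(BJ)/def2-SVP for both levels; reaction energies are ranked with their signs, the more negative being the lower, and not ranked at 1.0 kcal/mol or less apart.

The chloro member's reaction energy at B3LYP-D3(BJ)/def2-SVP amounts to -0.2 kcal/mol, the methoxy member's to -1.4 kcal/mol; the difference comes to 1.2 kcal/mol, and the lower value belongs to the methoxy member.

At ωB97M-V/def2-TZVP the reaction energy of the chloro member is -3.8 kcal/mol and that of the methoxy member -4.8 kcal/mol: too close to call, the difference being 1.0 kcal/mol.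

On paper, the methoxy member's reaction forwards and the chloro member's backwards add up to an exchange, whose energy is the methoxy member's reaction energy less the chloro member's.

The chloro member's reaction energy shifts by -3.6 kcal/mol between B3LYP-D3(BJ)/def2-SVP and ωB97M-V/def2-TZVP; the methoxy member's shifts by -3.4 kcal/mol; the difference between the two changes by 0.2 kcal/mol, from -1.2 kcal/mol to -1.0 kcal/mol.

For this class the count runs over 1,499 pairs, which draw on 1,358 reactions: the median sizes are 1.3 kcal/mol for the shift of a reaction energy and 0.5 kcal/mol for the change of a difference; in eight pairs out of ten the change stays at 1.3 kcal/mol or less; a lower member is named at B3LYP-D3(BJ)/def2-SVP in 1,075 pairs; at ωB97M-V/def2-TZVP that member stays lower in 960, gives way in 2, and the call is too close in 113; the pairs counted for the class include this pair.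

Given a further pair from this class, the difference at ωB97M-V/def2-TZVP can be put equal to the one at B3LYP-D3(BJ)/def2-SVP, a rule that is off by 1.3 kcal/mol or less eight times out of ten; of the 1,075 ranked pairs the ranking survives in 960; for a single reaction energy the median shift is 1.3 kcal/mol: at least twice a difference's 0.5 kcal/mol; the accuracy of either level is not what these counts test.

Held against that rule, this pair's difference changes by 0.2 kcal/mol, within the rule's 1.3 kcal/mol; and a ranking is possible at B3LYP-D3(BJ)/def2-SVP (the methoxy member lower) but not at ωB97M-V/def2-TZVP.

How often such an estimate holds was counted on some computed cases of the class; for further cases it may hold less often.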